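Notes to self on the cycloaddition `o1[cH:5][cH:2][cH:6][cH:3]1.C/[CH:4]=[CH:1]/C#N>>C[C@@H:4]1[C@@H:5]2O[C@@H:3]([CH:6]=[CH:2]2)[C@H:1]1C#N`. What the forecaster could see: the two drawn reactants, the drawn product, the list of bonds that change, and the level and medium that the answer was wanted at. What it could not see: any energy, any length, any bond order from the calculation. For naming, partner A is `[cH:6]1[cH:2][cH:5]o[cH:3]1`, which bears C2, C3, C5 and C6, and partner B is `C/[CH:4]=[CH:1]/C#N`, which bears C1 and C4.

Reading the drawings only. Partner A is a five-membered ring with one oxygen and four carbons. Partner B is an alkene with a methyl group on C4 and a cyano group on C1. C5-C4 forms and C3-C1 forms, and the product is a bicycle with an oxygen bridge. C2-C6 rises to a double bond, while C4-C1, C5-C2 and C6-C3 drop to single bonds. The reacting atoms make a ring of six at the saddle point, and the approach is endo.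

Now the forecast, retold briefly. The forecaster reasoned that partner A would be a reluctant diene, since it would give up the stabilisation of its ring. It thought that the cyano group would help partner B by bringing down its empty orbital, and that the methyl group on C4 would take back part of that help. The forecaster expected the cost of bringing two molecules together to come on top of the electronic barrier. On the two new bonds, the forecaster mistook the carbon bearing the cyano group for the electrophilic end of partner B, which is really the far carbon C4, and argued that electron flow from partner A toward C1 would be the driving interaction, so that C3-C1 should be the tighter contact. It reasoned that the methyl group on C4 would donate and get in the way, so that C5-C4 should be the longer one. On the position of the saddle point, the forecaster expected a reaction with almost no driving force, and it guessed a central transition state.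

On to the computed structure. The optimised saddle point has C5-C4 at 1.99 Å at the transition state. For this bond, the forecast of 2.35 Å for C5-C4 came out 0.36 Å too long. The other new contact in the same structure is C3-C1 at 2.27 Å. The forecast of 2.15 Å for C3-C1 came out 0.12 Å too short, which counts as a hit. For reference, the finished bonds are C5-C4 at 1.57 Å at the product end of the path and C3-C1 at 1.58 Å.

Next question: how far have the bonds come at that point? A convention to keep in mind here: the bond orders are of Wiberg's kind, in the IAO basis and the charges are IAO charges, at B3LYP-D3(BJ)/def2-SVP. By that count, C5-C4 has made 55% of its change in bond order at the transition state, and C3-C1 has made 38% of its change in bond order. As a single figure, the two forming bonds have made 46% of their change in bond order on average. Where the saddle point lies on the path: the blind forecast that the transition state would be central holds: this is a central transition state. Also worth noting for the shape of the path, the path has a single stage.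

What goes into the climb? Convention for energies in these notes: unless something else is named, an energy here is a free energy (harmonic, 1 atm) at ωB97M-V/def2-TZVP on geometries from B3LYP-D3(BJ)/def2-SVP in the gas phase, and a barrier is counted from the separated molecules. On the orbital side, the gap from the HOMO of partner A to the LUMO of partner B at B3LYP-D3(BJ)/def2-SVP, 4.9 eV, is smaller than the gap from the HOMO of partner B to the LUMO of partner A at B3LYP-D3(BJ)/def2-SVP, 7.8 eV. Splitting the electronic barrier into its parts, the 22.0 kcal/mol of electronic energy to distort partner A, the 17.2 kcal/mol of electronic energy to distort partner B and the electronic interaction energy of -20.8 kcal/mol between them add up to the barrier of 18.4 kcal/mol in electronic energy above the separated molecules at B3LYP-D3(BJ)/def2-SVP in the gas phase. A continuum solvent is a quick check: going from the gas phase to the SMD (solvation model based on density) continuum model of acetonitrile at B3LYP-D3(BJ)/def2-SVP, in electronic energy, moves the barrier, counted from the separated molecules, by 0.2 kcal/mol, which counts as about the same. The thermodynamics of the step come out as a reaction energy of 4.9 kcal/mol in free energy (harmonic, 1 atm) between the separate, relaxed molecules of the two sides at ωB97M-V/def2-TZVP//B3LYP-D3(BJ)/def2-SVP in the gas phase.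

Finally the number that was asked for. With the geometry fixed and the functional varied, keeping the structures of the saddle point and of the minima on both sides as B3LYP-D3(BJ)/def2-SVP gave them, the barrier in free energy (harmonic, 1 atm) above the separated molecules in the gas phase is 32.6 kcal/mol at B3LYP-D3(BJ)/def2-SVP, 33.5 kcal/mol at M06-2X/6-311+G(d,p), 28.8 kcal/mol at PBE0-D3(BJ)/def2-SVP, 34.3 kcal/mol at ωB97X-D/def2-SVP and 35.6 kcal/mol at ωB97M-V/def2-TZVP. The verdict goes with the entry that closes that list: the blind forecast of 31.0 kcal/mol for the barrier in free energy (harmonic, 1 atm) above the separated molecules at ωB97M-V/def2-TZVP//B3LYP-D3(BJ)/def2-SVP in the gas phase came out 4.6 kcal/mol too low.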